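`[CH2:6]=[S+:4][O-:5].COC(=O)[CH:1]=[CH2:8]>>COC(=O)[C@@H:1]1[O:5][S:4][CH2:6][CH2:8]1`

`[CH2:6]=[S+:4][O-:5].CO[CH:1]=[CH2:8]>>CO[C@H:1]1[O:5][S:4][CH2:6][CH2:8]1`

Read from left to right, both reactions drawn here are of one class: each is a 1,3-dipolar cycloaddition of a sulfine (a thiocarbonyl oxide) to an alkene.

The single change between the two structures is the group on C1: the methoxycarbonyl member has a methoxycarbonyl group there, joined through its carbonyl carbon, and the methoxy member has a methoxy group, joined through its oxygen. The sulfine is the same molecule in both: the methylene carbon C6 is double-bonded to S4, which carries a formal positive charge and is bonded to O5, which carries a formal negative charge. In each alkene, the methylene end C8 is double-bonded to C1. In both members two bonds form, C6-C8 and O5-C1. C6-S4 drops to a single bond, C8-C1 drops to a single bond, and no bond breaks in the drawing. The varied group therefore sits directly on an atom that gains a bond. Each product is a neutral five-membered ring of O5, S4, C6, C8 and C1.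

No lower barrier is named where the two lie within 1.0 kcal/mol; one set of geometries, from B3LYP-D3(BJ)/def2-SVP, serves both levels; the kind of energy and the medium stay the same throughout: electronic energy, in the gas phase; either member's barrier starts from the separated molecules. The members are compared by their exo transition states, and the endo ones are left out. At B3LYP-D3(BJ)/def2-SVP one finds a barrier of 4.9 kcal/mol for the methoxycarbonyl member and of 4.7 kcal/mol for the methoxy member; with 0.2 kcal/mol between the two, the barriers are too close to call. The barriers at ωB97M-V/def2-TZVP are 16.5 kcal/mol for the methoxycarbonyl member and 15.3 kcal/mol for the methoxy member; the gap is 1.2 kcal/mol, and the lower barrier is the methoxy member's. Set against B3LYP-D3(BJ)/def2-SVP, ωB97M-V/def2-TZVP moves the methoxycarbonyl member's barrier by +11.6 kcal/mol and the methoxy member's by +10.6 kcal/mol: the gap (the methoxy member's barrier less the methoxycarbonyl member's) goes from -0.2 kcal/mol to -1.2 kcal/mol and so moves by 1.0 kcal/mol. Among 436 counted pairs that 356 reactions of the class form, a barrier's move has a median size of 11.6 kcal/mol, a gap's move one of 0.7 kcal/mol, and eight of ten gaps move by no more than 1.1 kcal/mol; the order that is called at B3LYP-D3(BJ)/def2-SVP, in 297 pairs, stands at ωB97M-V/def2-TZVP in 249, is turned round in none and is too close to call in 48; this pair is among those counted. Should a further pair of this class come up, what the gap is at B3LYP-D3(BJ)/def2-SVP serves as the estimate at ωB97M-V/def2-TZVP, and 1.1 kcal/mol is what eight of ten keep within; a barrier by itself moves by 11.6 kcal/mol in the median, at least twice as far as a gap (0.7 kcal/mol); none of these numbers says how accurate either level is. Worked on this pair: a move of 1.0 kcal/mol, within the 1.1 kcal/mol that eight of ten keep; at B3LYP-D3(BJ)/def2-SVP the two are too close to call; at ωB97M-V/def2-TZVP the methoxy member has the lower barrier.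

How often such an estimate holds was counted on some computed cases of the class; for further cases it may hold less often.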